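`CO[c:6]1[cH:2][cH:8]o[cH:3]1.C/[CH:7]=[CH:1]/[N+](=O)[O-]`

C6 of the furan ring carries the group that varies: a methoxy group in `CO[c:6]1[cH:2][cH:8]o[cH:3]1` and a bromine atom in `Br[c:6]1[cH:2][cH:8]o[cH:3]1`. C6 is bonded to C2 and to C3, and C3 is one of the two ring carbons that take up the alkene. C8 is the other; C3 and C8 are both bonded to the ring oxygen. The partner in both members is `C/[CH:7]=[CH:1]/[N+](=O)[O-]`, with the methyl group on C7 and the nitro group on C1. The two bonds that form are C3-C7 and C8-C1. The varied group therefore stands on an atom that forms no new bond, next to an atom that does. The methoxy member runs as `CO[c:6]1[cH:2][cH:8]o[cH:3]1.C/[CH:7]=[CH:1]/[N+](=O)[O-]>>CO[C:6]1=[CH:2][C@@H:8]2O[C@H:3]1[C@H:7](C)[C@H:1]2[N+](=O)[O-]`.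

The forecaster reasoned that the furan would supply the electrons and that the nitro group would pull them. It reasoned that C7 would be the electrophilic end of the alkene, and it argued that C3 would have to become nucleophilic toward C7. The forecaster expected a methoxy group on C6 to donate strongly and to place that donation mostly on C3. The forecaster thought that a bromine on C6 would withdraw inductively and donate only feebly. It concluded that the difference would come down to donor strength at C6. The forecaster expected the methoxy member to have the lower barrier, and it guessed a figure for the gap.

For the calculated values, unless something else is named, an energy here is an electronic energy at ωB97M-V/def2-TZVP on geometries from B3LYP-D3(BJ)/def2-SVP in the gas phase, and a barrier is counted from the separated molecules. The blind forecast that the methoxy member would have the lower barrier holds: the barrier in electronic energy above the separated molecules at ωB97M-V/def2-TZVP//B3LYP-D3(BJ)/def2-SVP in the gas phase for the methoxy member, 15.4 kcal/mol, is lower than that for the bromo member, 19.1 kcal/mol. On the size of the gap, the blind forecast of 3.5 kcal/mol for the gap by which the methoxy member would lie below the other, both barriers taken in electronic energy above the separated molecules at ωB97M-V/def2-TZVP//B3LYP-D3(BJ)/def2-SVP in the gas phase, came out 0.2 kcal/mol too small, which counts as a hit. In the calculation, the barrier in electronic energy above the separated molecules at ωB97M-V/def2-TZVP//B3LYP-D3(BJ)/def2-SVP in the gas phase of the bromo member lies 3.7 kcal/mol above that of the methoxy member.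

Now the transition states. The bond orders are of Wiberg's kind, in the IAO basis and the charges are IAO charges, at B3LYP-D3(BJ)/def2-SVP. The transition state of each member is exo, and its reacting atoms form a ring of six atoms. The varied group stands next to C3, and the bond to ask about at that atom is C3-C7. The calculation has C8-C1 at 2.33 Å and C3-C7 at 1.98 Å at the transition state of the methoxy member, beside C8-C1 at 2.26 Å and C3-C7 at 1.99 Å at the transition state of the bromo member. The two members are about the same in the C3-C7 distance, the charge on C8, the charge on C3 and the charge on C7, all at the transition state. At the transition state of the methoxy member, C3-C7 is further along than C8-C1, and C3-C7 is further along than C8-C1 at the transition state of the bromo member. The transition state is central in both members. At the carbon that bears the nitro group, the optimised structures have C1 with a charge of -0.17 e at the transition state of the methoxy member and C1 with a charge of -0.15 e at the transition state of the bromo member.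

The step ends in `CO[C:6]1=[CH:2][C@@H:8]2O[C@H:3]1[C@H:7](C)[C@H:1]2[N+](=O)[O-]` and `C[C@H:7]1[C@H:1]([N+](=O)[O-])[C@H:8]2[CH:2]=[C:6](Br)[C@@H:3]1O2`, each with C2-C6 drawn as a double bond. For the overall step, the reaction energy in electronic energy between the separate, relaxed molecules of the two sides at ωB97M-V/def2-TZVP//B3LYP-D3(BJ)/def2-SVP in the gas phase for the bromo member, -16.2 kcal/mol, is higher than that for the methoxy member, -20.8 kcal/mol.

The remaining bond is the one at the far end of the ring from the varied group. C8-C1 at the transition state of the methoxy member, 2.33 Å, is longer than that bond at the transition state of the bromo member, 2.26 Å. Does the C8-C1 distance at the transition state go along with the barrier here?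

In this pair the lower barrier in electronic energy above the separated molecules at ωB97M-V/def2-TZVP//B3LYP-D3(BJ)/def2-SVP in the gas phase goes with the longer C8-C1 distance at the transition state.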